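How far, and which way, is the barrier of this reaction corrected between two kinds of energy, and what margin do I keep for a further reaction of its class?

Good question, and we begin with the drawing, with the groups that stand on the reacting atoms: `Fc1ccc([C:1]#[N+:5][O-:9])cc1.COC(=O)[C:7]#[C:4]C(F)(F)F>>COC(=O)[c:7]1[c:1](-c2ccc(F)cc2)[n:5][o:9][c:4]1C(F)(F)F`. As drawn, from left to right, this step is a 1,3-dipolar cycloaddition of a nitrile oxide to an alkyne.

Take the first molecule, `[O-:9][N+:5]#[C:1]c1ccc(F)cc1`. Its reacting chain has three atoms: C1, N5 and O9. C1 carries a benzene ring with a fluorine para to C1, and a triple bond joins C1 to N5. N5 bears a formal plus charge, and O9, at the end of the chain, bears a formal minus charge. Neither N5 nor O9 carries any further group.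

Now the second molecule, `COC(=O)[C:7]#[C:4]C(F)(F)F`. Its two reacting atoms, C7 and C4, are joined by a triple bond. C7 carries the methyl ester group, attached through its carbonyl carbon. C4 carries the trifluoromethyl group. Each of these two alkyne carbons has that one substituent, and no hydrogen stands on any reacting atom in either molecule.

What changes between the two sides? Two bonds form between the molecules. C1-C7 forms, joining the carbon of the nitrile oxide to the alkyne carbon that carries the ester group. O9-C4 forms, joining the terminal oxygen to the alkyne carbon that carries the trifluoromethyl group. The triple bond C1-N5 drops to a double bond, and the triple bond C7-C4 drops to a double bond.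

New in the product, `COC(=O)[c:7]1[c:1](-c2ccc(F)cc2)[n:5][o:9][c:4]1C(F)(F)F`, is a five-membered ring closed by those two bonds and free of formal charges, with the fluorinated benzene ring on C1, the ester group on C7 and the trifluoromethyl group on C4.

In this class two molecules meet at the saddle point; level, geometries and harmonic frequencies: B3LYP-D3(BJ)/def2-SVP; ideal gases, 298.15 K, 1 atm each; barriers count from the separated molecules. The Gibbs free energy of activation is the electronic barrier plus the changes in zero-point energy and thermal enthalpy, plus the entropy term, which is minus the temperature times the change in entropy. In electronic energy 3.5 kcal/mol, in free energy 18.2 kcal/mol: this reaction's correction comes to +14.7 kcal/mol. Two molecules become one unit at the saddle point, so free motion turns into vibration: the entropy term alone comes to +14.4 kcal/mol. In the 118 reactions counted for this class the median correction is +13.4 kcal/mol, four in five from +11.8 kcal/mol to +15.2 kcal/mol; here it lies inside that range. A margin of 1.8 kcal/mol around the electronic barrier plus 13.4 kcal/mol took in at least four in five of these reactions: keep it for a further reaction. This reaction's own sum, 16.9 kcal/mol, misses the computed 18.2 kcal/mol by 1.3 kcal/mol: inside the margin.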